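`O=[CH:7][O:5][C:9](O)(O)[CH3:8]`

The ring in which the bonds change holds four atoms at the saddle point, C8, C7, O5 and C9, in the step `O=[CH:7][O:5][C:9](O)(O)[CH3:8]>>O[C:9](O)=[O:5].O=[CH:7][CH3:8]`. The steps classed with this one are steps that start from one molecule, taken from two public data sets and computed anew; they share one pattern of bonds with it: a carbon-carbon bond forms, a carbon-carbon bond breaks, a carbon-oxygen bond breaks and a carbon-oxygen single bond becomes a double bond. The sorting looks at the changing bonds and at which of them share an atom, at nothing beyond in the molecule; the members hold up to 10 non-hydrogen atoms. The starting molecule, `[CH3:8][C:9](O)(O)[O:5][CH:7]=O`, is a formate ester. Its carbon C9 has four single bonds, three of them to oxygen: two go to hydroxyl groups and the third goes to the ester oxygen O5. The fourth bond of C9 goes to C8, the carbon of a methyl group, which has three hydrogens and C9 as its only heavy neighbour. O5 joins C9 to C7, the formyl carbon, which carries one hydrogen and a doubly bonded oxygen. C7 and C8 share no bond as drawn: the chain C8, C9, O5, C7 links them. No atom carries a formal charge in the reactant or in either product. The new bond C8-C7 joins the methyl carbon to the formyl carbon, C9-C8 breaks, C7-O5 breaks, and C9-O5 rises to a double bond. One molecule gives two: `[O:5]=[C:9](O)O`, carbonic acid, in which C9 now bears O5 as a doubly bonded oxygen, and `[CH3:8][CH:7]=O`, acetaldehyde, in which C7 now bears the methyl carbon C8 in place of O5. In this class one molecule passes through the saddle point; its barriers here are measured from the minimum at the reactant end of the path, at B3LYP-D3(BJ)/def2-SVP, gas phase, on that level's own geometries and harmonic frequencies. The zero-point energy is the vibrational energy left at absolute zero; the saddle point's share less the starting point's is added to the electronic barrier. -2.6 kcal/mol: that is the correction of this step, whose barrier is 75.9 kcal/mol in electronic energy and 73.3 kcal/mol with zero-point energy. 101 steps counted for the class: a median correction of -3.2 kcal/mol, four in five between -4.4 kcal/mol and -2.2 kcal/mol; this step's correction lies inside that range. To estimate a further step of this class, take 3.2 kcal/mol off its electronic barrier and expect to be within 1.2 kcal/mol, as for at least four in five counted steps. The rule's answer for this step is 72.7 kcal/mol, the calculated barrier 73.3 kcal/mol; they part by 0.6 kcal/mol: inside the margin.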